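In the drawing `CC[C@@:9]1(F)[CH:2]=[CH:7][C:5]1=O>>CC/[C:9](F)=[CH:2]/[CH:7]=[C:5]=O`, C9 bears a fluorine and an ethyl group, and C5, bonded to C9, is the ketone carbon. The step drawn here, read from left to right, is an electrocyclic ring opening of a cyclobutenone to a vinylketene. The left side is a four-membered carbon ring made of C9, C2, C7 and C5, with C7-C2 drawn as a double bond, and C2 and C7 each bear one hydrogen. The right side is an open chain, with C9, C2, C7 and C5 in a row and the oxygen at the C5 end. C5-C9 is the one bond that breaks, and it is a bond of the ring. No bond forms between atoms that are apart on the left. Among the bonds that stay, C5-C7 rises to a double bond, C2-C9 rises to a double bond, and C7-C2 drops to a single bond. C5 ends up double-bonded on both sides, to C7 and to its oxygen. C9, a stereocentre on the left, is an alkene carbon on the right. A reaction energy here is the product side's energy less the reactant side's, taken between the reactant and the product, each at its lowest located minimum; throughout this class one molecule becomes another; geometries, harmonic frequencies and energies are all computed at B3LYP-D3(BJ)/def2-SVP in the gas phase. The correction of this step is -0.7 kcal/mol: its reaction energy is -9.1 kcal/mol in electronic energy and -9.8 kcal/mol with zero-point energy. Every vibration keeps some energy even at absolute zero, its zero-point energy; no molecule is gained or lost here, so the correction reflects stiffer or softer vibrations, not more or fewer of them. Class aside, over 14,077 computed steps in which one molecule becomes another, none larger than 26 non-hydrogen atoms, the corrections centre on a median of 0.0 kcal/mol, with four in five between -0.9 kcal/mol and +1.8 kcal/mol; a step of an unknown class can go by its electronic reaction energy alone, give or take 1.8 kcal/mol. -1.0 kcal/mol is the median correction of 919 counted steps of this one class; four in five of them lie from -1.3 kcal/mol to -0.6 kcal/mol; this step's own correction lies inside that range. The class's rule gives a further step's reaction energy with zero-point energy as its electronic reaction energy less 1.0 kcal/mol, give or take 0.4 kcal/mol, that range's farthest reach from its median; such a margin covers the correction alone and says nothing of how accurate either reaction energy is. This step by the coarser rule: -9.1 kcal/mol unchanged, against -9.8 kcal/mol from the calculation, a gap of 0.7 kcal/mol, inside that rule's margin of 1.8 kcal/mol. With the class known, -9.1 kcal/mol less 1.0 kcal/mol comes to -10.1 kcal/mol, which leaves 0.3 kcal/mol to the computed -9.8 kcal/mol, inside the class's margin of 0.4 kcal/mol; the nearer estimate is the class's.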